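Groups on the reacting atoms, as drawn in `C[CH:8]=[N+:2]=[N-:3].CC(=O)[C:4]#[CH:7]>>CC(=O)[C:4]1=[CH:7][C@@H:8](C)[N:2]=[N:3]1`: C8 carries a methyl group and one hydrogen, C7 carries one hydrogen, and C4 carries the acetyl group. As drawn, from left to right, this step is a 1,3-dipolar cycloaddition of a diazo compound to an alkyne.

The diazo compound `C[CH:8]=[N+:2]=[N-:3]` offers a chain of three reacting atoms: C8, N2 and N3. C8 is joined to N2 by a double bond, and N2 is joined to N3 by a double bond too. The formal plus charge stands on N2, the formal minus charge on N3. N3 is the open end of the chain, bonded to N2 alone. The alkyne `CC(=O)[C:4]#[CH:7]` offers two reacting atoms, C4 and C7, joined by a triple bond. C7 is the terminal carbon. C4 is the internal one, bonded to the carbonyl carbon of the acetyl group. That carbonyl carbon bears the oxygen and a methyl group, and none of these atoms is a reacting atom.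

Two bonds form, linking the ends of the chain to the ends of the alkyne. C8-C7 is one new bond: the carbon end of the diazo compound joins the hydrogen-bearing alkyne carbon. N3-C4 is the other: the nitrogen end joins the acetyl-bearing alkyne carbon. C8-N2 drops to a single bond. C7-C4, a triple bond in the alkyne, becomes a double bond. At the saddle point the reacting atoms form a ring of five atoms.

New in the product `CC(=O)[C:4]1=[CH:7][C@@H:8](C)[N:2]=[N:3]1` is a ring of five atoms with no formal charges in it. C8 now bears four single bonds and is a stereocentre as drawn, and the acetyl group stands on C4 outside the ring.

Geometries from B3LYP-D3(BJ)/def2-SVP; on them electronic energies in the gas phase, barriers from the separated molecules. The barrier of this step: 8.7 kcal/mol at M06-2X/def2-TZVP; 8.0 kcal/mol at ωB97M-V/def2-TZVP; the move, -0.7 kcal/mol. Eight of ten of the 226 steps of its class computed alike show a move between -2.4 kcal/mol and -1.4 kcal/mol, with a median of -1.9 kcal/mol: this step lies over the upper end of that span. For a next step of this class computed alike: add the class's median to the barrier at M06-2X/def2-TZVP and allow for 0.5 kcal/mol: so near the sum came to the barrier at ωB97M-V/def2-TZVP in eight of ten or more of these steps. On this step itself 8.7 kcal/mol with the median added gives 6.8 kcal/mol, 1.2 kcal/mol from the 8.0 kcal/mol at ωB97M-V/def2-TZVP: outside that allowance.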